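`C[Si](C)(C)C[n:9]1[n:5][c:8](C)[o:7][c:4]1=O>>C[Si](C)(C)C[N-:9][N+:5]#[C:8]C.O=[C:4]=[O:7]`

`C[c:8]1[n:5][n:9](-c2cccc([N+](=O)[O-])c2)[c:4](=O)[o:7]1>>C[C:8]#[N+:5][N-:9]c1cccc([N+](=O)[O-])c1.O=[C:4]=[O:7]`

Taken from left to right as drawn, the one reaction is a loss of carbon dioxide from a 1,3,4-oxadiazol-2(3H)-one to a nitrile imine and so is the other.

The single change between the two structures is the group on N9: a (trimethylsilyl)methyl group in the (trimethylsilyl)methyl member, a 3-nitrophenyl group in the 3-nitrophenyl member. The left-hand side of each reaction is one molecule with a five-membered ring. Its ring atoms run N9, N5, C8, O7, C4 and back to N9, with a carbonyl oxygen on C4 and a methyl group on C8. The right-hand side of each reaction is two molecules: carbon dioxide, made of C4, O7 and the carbonyl oxygen, and an open chain in which C8, N5 and N9 are bonded in that order. For both members C8-O7 and N9-C4 break, and the ring is open. C4-O7, a ring bond drawn single on the left-hand side, rises to a double bond in carbon dioxide. C8-N5, drawn double in the ring, is drawn triple on the right-hand side. N5 carries a formal positive charge there and N9 a formal negative charge. The changed group stands on N9 on both sides, on an atom whose bonds change: in the ring on the left-hand side, at the negatively charged end of the chain on the right-hand side. In the (trimethylsilyl)methyl member a methylene carbon is the atom bonded to N9, and the silicon with its three methyl groups stands next to that carbon. In the 3-nitrophenyl member a benzene ring carbon is the atom bonded to N9, and the nitro group stands meta to that carbon.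

Lower means more negative or less positive, and a lower member is named only where the two differ by more than 1.0 kcal/mol; the four numbers rest on the structures optimised at B3LYP-D3(BJ)/def2-SVP, on which the harmonic frequencies are computed at the same level; either member's reaction energy is a difference between the separate, relaxed molecules of the two sides: right-hand side less left-hand side; the level B3LYP-D3(BJ)/def2-SVP and the gas phase are common to the four reaction energies; in the free energies the temperature is 298.15 K and each molecule is an ideal gas at 1 atm; both reactions split one molecule into two; the entropy gained with the new free motion enters only the free energy, with a minus sign. In electronic energy, 50.4 kcal/mol is computed as the reaction energy of the (trimethylsilyl)methyl member, 42.7 kcal/mol as that of the 3-nitrophenyl member; the difference comes to 7.7 kcal/mol, and the lower value belongs to the 3-nitrophenyl member. For the reaction energy in free energy the calculation returns 34.0 kcal/mol for the (trimethylsilyl)methyl member and 25.8 kcal/mol for the 3-nitrophenyl member; the 3-nitrophenyl member's reaction energy is the lower of the two, by 8.2 kcal/mol. Run the 3-nitrophenyl member's reaction forwards and the (trimethylsilyl)methyl member's backwards, on paper: the energy of that exchange is the 3-nitrophenyl member's reaction energy less the (trimethylsilyl)methyl member's. On going from electronic energy to free energy the reaction energy of the (trimethylsilyl)methyl member shifts by -16.4 kcal/mol, the one of the 3-nitrophenyl member by -16.9 kcal/mol: the difference goes from -7.7 kcal/mol to -8.2 kcal/mol, a change of 0.5 kcal/mol. Within the class (86 counted pairs from 41 reactions), a pair's difference changes by a median of 0.3 kcal/mol, against 16.4 kcal/mol for a reaction energy alone, both as sizes; in eight pairs out of ten the change is 0.7 kcal/mol or less; for the 49 pairs that can be ranked in electronic energy, the ranking in free energy is the same in 44, reversed in none and too close to call in 5; this pair is part of that count. If a further pair from the class is to be judged, take the difference as it stands in electronic energy and use that value in free energy: eight pairs out of ten stay within 0.7 kcal/mol; of the 49 ranked pairs the ranking survives in 44; one reaction energy alone shifts by 16.4 kcal/mol in the median, at least double the 0.3 kcal/mol of a difference; what is measured is the change of the kind of energy, not the error of the harmonic treatment. The rule, applied to this pair, misses by 0.5 kcal/mol, within the 0.7 kcal/mol allowed; the ranking is the same both times: the 3-nitrophenyl member lies lower in electronic energy and in free energy.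

How often such an estimate holds was counted on some computed cases of the class; for further cases it may hold less often.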